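Faced with `C[N:8](N)[NH:1][O:2][CH2:4]C>>C[N:8](N)[CH2:4]C.[O:2]=[NH:1]`, the forecaster thought of a fragmentation of one molecule into two by the migration of an alkyl group. In the drawn reactant the ethyl group is bonded through its methylene carbon C4 to O2, O2 is bonded to N1, and N1 is bonded to N8. N1 bears one hydrogen, and N8 also carries a methyl group and an amino group. In the drawn products the ethyl group stands on N8 in `C[CH2:4][N:8](C)N`, and N1 and O2 remain joined in `[NH:1]=[O:2]`. Four bonds are involved: C4-N8 forms, C4-O2 breaks, N8-N1 breaks and N1-O2 rises to a double bond.

The forecaster reasoned that these changes would run in one motion through a ring of N8, N1, O2 and C4. A saturated carbon crossing so small a ring would be poorly bonded to O2 and N8 at once. The forecaster judged such a passage geometrically and electronically awkward. The forecaster argued that this awkwardness would set the height of the barrier. The two bonds that break were thought to be individually weak, and the forecaster expected the nitrogen-oxygen bond to give some compensation as it gained double-bond character. The methyl group on C4 should offer no special help. The forecaster concluded that these savings would still leave the awkward passage as the main cost.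

The forecaster expected C4-O2 to be stretched at the saddle point. The nitrogen-nitrogen bond should be lengthened as well. N8-N1 was thought to be the weaker of the two, and the forecaster expected the release of the small fragment to pull on it. The forecaster pictured both of these bonds as broken to a like degree, with C4-N8 partly formed. The forecaster concluded that the transition state would sit centrally along the path.

The energies come first. The level is M06-2X/def2-TZVP//B3LYP-D3(BJ)/def2-SVP in the gas phase and the energies are given in electronic energy, unless something else is named; a barrier is counted from the minimum at the reactant end of the path. The step carries a 13.7 kcal/mol reaction energy in electronic energy between the minima at the two ends of the path at M06-2X/def2-TZVP//B3LYP-D3(BJ)/def2-SVP in the gas phase. Its climb comes out as a 75.3 kcal/mol barrier in electronic energy above the minimum at the reactant end of the path at M06-2X/def2-TZVP//B3LYP-D3(BJ)/def2-SVP in the gas phase. The blind forecast of 43.0 kcal/mol for the barrier in electronic energy above the minimum at the reactant end of the path at M06-2X/def2-TZVP//B3LYP-D3(BJ)/def2-SVP in the gas phase came out 32.3 kcal/mol too low.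

The geometry of the reacting bonds comes next. For the carbon-oxygen bond, the optimised structures give C4-O2 measuring 1.42 Å at the reactant end of the path and then C4-O2 measuring 2.20 Å at the transition state. The forecast of 2.02 Å for C4-O2 came out 0.18 Å too short. The nitrogen-nitrogen bond is the next one to read, with N8-N1 measuring 1.41 Å at the reactant end of the path and then N8-N1 measuring 1.43 Å at the transition state. The forecast of 1.85 Å for N8-N1 came out 0.42 Å too long. For the third bond the calculation has C4-N8 measuring 2.17 Å, beside C4-N8 measuring 1.46 Å at the product end of the path.

The electrons are the next question. By bond order is meant the Wiberg bond order in the IAO basis, by charge the IAO charge, at B3LYP-D3(BJ)/def2-SVP. At the oxygen the calculation sets O2 with a charge of -0.33 e at the reactant end of the path beside O2 with a charge of -0.57 e at the transition state. The migrating carbon shows C4 with a charge of -0.02 e at the reactant end of the path and C4 with a charge of -0.07 e at the transition state. The receiving nitrogen shows N8 with a charge of -0.06 e at the reactant end of the path and N8 with a charge of 0.05 e at the transition state. The remaining nitrogen shows N1 with a charge of -0.16 e at the reactant end of the path and N1 with a charge of -0.14 e at the transition state.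

The bonds that form or break show C4-N8 with a bond order of 0.37, C4-O2 with a bond order of 0.38 and N8-N1 with a bond order of 0.97. Beside them stands N1-O2 with a bond order of 1.06. The bond order of N8-N1 at the transition state, 0.97, is larger than that of C4-O2, 0.38. C4-O2 has made 60% of its change in bond order at the transition state, and C4-N8 has made 38% of its change in bond order. N8-N1 has made 5% of its change in bond order. C4-O2 and N8-N1 are thus broken less evenly than the forecaster pictured, with C4-O2 further along. Along the path C4-O2 changes before N8-N1, and along the path C4-N8 changes before N8-N1. Along the path the bonds change in one stage, with a synchronicity of 0.57 at the transition state. The three forming and breaking bonds have made 34% of their change in bond order on average at the transition state. The blind forecast that the transition state would be central does not hold: this is an early transition state.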